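`C[C:9](=[CH:8][CH-:7][N+:1](c1ccc([N+](=O)[O-])cc1)=[CH2:10])[CH3:2]>>C[C:9](/[CH:8]=[CH:7]\[N:1](c1ccc([N+](=O)[O-])cc1)[CH3:10])=[CH2:2]`

`C[C:9](=[CH:8][CH-:7][N+:1](c1cc(F)cc(F)c1)=[CH2:10])[CH3:2]>>C[C:9](/[CH:8]=[CH:7]\[N:1](c1cc(F)cc(F)c1)[CH3:10])=[CH2:2]`

The pair shown is made of two reactions of a single class: each time, from left to right as drawn, a [1,6] shift of hydrogen from a methyl group, cis to the dipole on the far carbon of the vinyl group, to the methylene end of a vinyl azomethine ylide, giving an N-methyl-1-aminodiene.

The 4-nitrophenyl member and the 3,5-difluorophenyl member share the same named atoms and the same drawn bond changes. On the left-hand side of each reaction, N1 is doubly bonded to the methylene carbon C10 and singly bonded to C7. N1 bears a formal positive charge and C7 a formal negative charge. C7 is joined to C8, C8 is doubly bonded to C9, and C9 carries two methyl groups, one of which is C2 with its hydrogen H2. On the right-hand side stands the aminodiene: C10 is now a methyl group on N1, C7 is doubly bonded to C8, and C9 is doubly bonded to the methylene carbon C2. The formal charges on N1 and C7 are gone. The H2-C10 bond forms and the H2-C2 bond is lost. C2-C9 and C8-C7 each rise to a double bond, while N1-C10 and C9-C8 each drop to a single bond. The one group that is changed is the aryl group on N1, a 4-nitrophenyl group in one member and a 3,5-difluorophenyl group in the other. On both sides of each reaction, a ring carbon of this group is bonded directly to N1, an atom whose bond to C10 changes. The nitro group stands on the ring carbon para to N1, and the two fluorine atoms stand on the two ring carbons meta to N1.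

The structures of reactants and products were optimised once, at B3LYP-D3(BJ)/def2-SVP, and both levels use them; lower means further towards the negative; at 1.0 kcal/mol or less apart, two reaction energies are too close to call; right-hand side less left-hand side, taken between the reactant and the product, each at its lowest located minimum: that is either member's reaction energy; gas phase and electronic energy are common to the four reaction energies. The 4-nitrophenyl member has a reaction energy of -27.1 kcal/mol at B3LYP/def2-SVP, the 3,5-difluorophenyl member one of -25.8 kcal/mol: a difference of 1.3 kcal/mol, and the 4-nitrophenyl member lies lower. The 4-nitrophenyl member's reaction energy at B3LYP-D3(BJ)/def2-SVP amounts to -28.4 kcal/mol, the 3,5-difluorophenyl member's to -27.0 kcal/mol: a difference of 1.4 kcal/mol, and the 4-nitrophenyl member lies lower. The 3,5-difluorophenyl member's reaction energy less the 4-nitrophenyl member's equals the energy of an exchange on paper, in which the 3,5-difluorophenyl member's reaction runs forwards and the 4-nitrophenyl member's backwards. As the level changes, the 4-nitrophenyl member's reaction energy shifts by -1.3 kcal/mol, the 3,5-difluorophenyl member's by -1.2 kcal/mol; the difference was +1.3 kcal/mol and becomes +1.4 kcal/mol: a change of 0.1 kcal/mol. Within the class (58 counted pairs from 63 reactions), the median sizes are 1.0 kcal/mol for the shift of a reaction energy and 0.4 kcal/mol for the change of a difference; in eight pairs out of ten the change stays at 1.0 kcal/mol or less; ranking is possible at B3LYP/def2-SVP for 50 pairs: at B3LYP-D3(BJ)/def2-SVP the ranking comes out the same in 49, opposite in none, too close to call in 1; this pair was itself counted for the class. If a pair is a new one of this class, carry the difference at B3LYP/def2-SVP over unchanged; eight times out of ten the difference at B3LYP-D3(BJ)/def2-SVP lies within 1.0 kcal/mol of that; of the 50 ranked pairs the ranking survives in 49; for a single reaction energy the median shift is 1.0 kcal/mol: at least twice a difference's 0.4 kcal/mol; the accuracy of either level is not what these counts test. For this pair the rule is off by 0.1 kcal/mol, a miss within the 1.0 kcal/mol that covers eight pairs in ten; the ranking is the same both times: the 4-nitrophenyl member lies lower at B3LYP/def2-SVP and at B3LYP-D3(BJ)/def2-SVP.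

How often such an estimate holds was counted on some computed cases of the class; for further cases it may hold less often.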